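What sits on the atoms that are going to react? The step as drawn is `Br/[CH:5]=[CH:8]/[CH:7]=[CH2:4].N#Cc1cccc([CH:3]=[O:9])c1>>N#Cc1cccc([C@@H:3]2[C@H:5](Br)[CH:8]=[CH:7][CH2:4][O:9]2)c1`. On the left, bromine is attached to C5, which is one end of the diene, and the other end, C4, is a methylene end. C3 is the aldehyde carbon, double-bonded to O9 and attached directly to a benzene ring, and that ring carries a cyano group in the meta position. As drawn, from left to right, this step is a hetero-Diels-Alder reaction of a diene with a heterodienophile.

Two bonds form, C5-C3 and C4-O9. C3-O9 drops to a single bond, C5-C8 drops to a single bond, C7-C4 drops to a single bond, and C8-C7 rises to a double bond. The product holds a ring of six atoms, with bromine on C5 and the aryl group on the neighbouring C3. At the transition state the reacting atoms form a ring of six atoms, and it is endo.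

All of that is drawing. What has to be known next is how high the barrier stands, and a careful reader asks at once what that phrase means. Counted from what? In which kind of energy? By which method? Does the number stay where it is when the method changes?

Those terms come first: the level is ωB97M-V/def2-TZVP//B3LYP-D3(BJ)/def2-SVP in the gas phase, the energies are given in electronic energy and a barrier is counted from the separated molecules, unless something else is named. On those terms the calculation gives a barrier of 23.4 kcal/mol at ωB97M-V/def2-TZVP//B3LYP-D3(BJ)/def2-SVP in the gas phase, in electronic energy, above the separated molecules.

Is that one figure the barrier, then? One saddle point can carry several correct numbers. The next thing to check is what other levels make of the same geometries. With the saddle point and the minima on both sides kept as optimised at B3LYP-D3(BJ)/def2-SVP, the barrier in electronic energy above the separated molecules in the gas phase comes to 17.8 kcal/mol at B3LYP-D3(BJ)/def2-SVP, 21.7 kcal/mol at B3LYP-D3(BJ)/def2-TZVP, 19.9 kcal/mol at M06-2X/6-31G(d), 21.8 kcal/mol at ωB97X-D/def2-SVP and 23.4 kcal/mol at ωB97M-V/def2-TZVP.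

Each of those figures needs a reference, and the obvious one is the level on which the geometries were optimised. How large is each step away from it? For the first comparison, going from B3LYP-D3(BJ)/def2-SVP to B3LYP-D3(BJ)/def2-TZVP//B3LYP-D3(BJ)/def2-SVP, in electronic energy in the gas phase, raises the barrier, counted from the separated molecules, by 3.9 kcal/mol. For the second, going from B3LYP-D3(BJ)/def2-SVP to M06-2X/6-31G(d)//B3LYP-D3(BJ)/def2-SVP, in electronic energy in the gas phase, raises the barrier, counted from the separated molecules, by 2.1 kcal/mol. For the third, going from B3LYP-D3(BJ)/def2-SVP to ωB97X-D/def2-SVP//B3LYP-D3(BJ)/def2-SVP, in electronic energy in the gas phase, raises the barrier, counted from the separated molecules, by 4.0 kcal/mol.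

That leaves the other end of the path. Where does the step lead? The path ends with a -15.9 kcal/mol reaction energy at B3LYP-D3(BJ)/def2-SVP in the gas phase, in electronic energy, between the minima at the two ends of the path. The step has a -19.3 kcal/mol reaction energy at ωB97M-V/def2-TZVP//B3LYP-D3(BJ)/def2-SVP in the gas phase, in electronic energy, between the minima at the two ends of the path.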